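`CCOC[C:9][N:7](C)C.C[SiH3:8]`

Start with the groups at the reacting atoms. C9 carries two substituents as drawn: a dimethylamino group, attached through N7, and an ethoxymethyl group, attached through its methylene carbon, with the ether oxygen two bonds away from C9. Si8 carries a methyl group and three hydrogens, one of which is H8. The step as drawn: `CCOC[C:9][N:7](C)C.C[SiH3:8]>>CCOC[C@@H:9]([N:7](C)C)[SiH2:8]C`. As drawn, from left to right, this step is an insertion of a singlet carbene into the Si-H bond of a hydrosilane.

Two molecules stand on the left. The carbene `CCOC[C:9][N:7](C)C` has a two-coordinate C9 with no hydrogen on it, and its partner `C[SiH3:8]` is methylsilane. One molecule stands on the right, `CCOC[C@H:9]([SiH2:8]C)[N:7](C)C`, and no formal charge is drawn on either side. Two bonds are new on the product side, C9-Si8 and C9-H8. One bond is gone, Si8-H8, and H8 passes from Si8 to C9. In the product, C9 has four different substituents: the former H8, Si8, N7 and the methylene carbon of the ethoxymethyl group. The drawing marks C9 as a stereocentre with one defined configuration. Si8 ends up bonded to C9, its methyl group and two hydrogens.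

Electronic energies in the gas phase are used throughout; both levels are run on one set of geometries, from B3LYP-D3(BJ)/def2-SVP; a reaction energy is the difference between the separate, relaxed molecules of the two sides. The reaction energy of this step is -56.1 kcal/mol at B3LYP-D3(BJ)/def2-SVP, -55.2 kcal/mol at ωB97M-V/def2-TZVP, a shift of +0.9 kcal/mol. Over 39 counted steps of this class, shifts run from +1.6 kcal/mol to +3.8 kcal/mol in eight cases of ten, with a median of +2.9 kcal/mol; this step is among those counted and lies under that span. As to a further step of the class, add 2.9 kcal/mol to its reaction energy at B3LYP-D3(BJ)/def2-SVP to estimate the one at ωB97M-V/def2-TZVP, allowing 1.3 kcal/mol, as far as that span reaches from the median; the margin tells how well the one level can stand in for the other in this class, not how accurate either is. For this step the rule yields -56.1 kcal/mol plus 2.9 kcal/mol, that is -53.2 kcal/mol; the value computed at ωB97M-V/def2-TZVP is -55.2 kcal/mol, a gap of 2.0 kcal/mol, outside the margin.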